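Let us put the step on the board and look at it for a while: `n1nnc2nc(Nc3ccccc3)sc2[c:3]1[Cl:4].C1[NH:5]CCC1>>[Cl-:4].[NH+:5]1([c:3]2c3sc(Nc4ccccc4)nc3nnn2)CCCC1`. What happens here is an attack by a neutral amine on a chlorine-bearing heteroaryl carbon.

The forecaster thought of the chain of three ring nitrogens as a strong electron sink, and it reasoned that negative charge arriving on addition could spread onto them. C3 should therefore be very electrophilic. The forecaster argued that the ring sulfur and the anilino group would donate some electron density through the thiazole, and that this would temper the activation. The forecaster reasoned that the main penalty would lie in the gas phase itself, where neutral partners would have to develop charge separation. The hydrogen on N5 was thought to lean toward the departing chlorine, in a weak contact that would help the developing ion pair. The forecaster concluded that the barrier should lie below that of simple chloroarenes. It reasoned that a neutral amine would need substantial approach before charge transfer would pay off, so C3-N5 should be somewhat longer than a finished bond. The forecaster expected Cl4-C3 to be stretched at the saddle point with chloride loss only partly advanced, since the activated ring would hold the charge.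

We leave those thoughts on the board and read the drawing once more. Two bonds change: C3-N5 forms and Cl4-C3 breaks. On the right N5 carries a formal positive charge and Cl4 stands alone as chloride.

Now we turn to the calculation. The origin of the energies and geometries is OrbMol v2, a neural network potential. For everything that comes next, the scale is gas-phase electronic energy, from the two partners' complex.

How high is the climb? The calculation yields an 18.9 kcal/mol barrier. The blind forecast of 20.0 kcal/mol for the barrier lies 1.1 kcal/mol over the calculated value. Beside it we write a -15.0 kcal/mol reaction energy from the first minimum to the last, where the products remain together as an ion pair. The barrier counts from a single conformer and arrangement of the partners, and a lower one is not ruled out.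

Next we ask about the saddle point itself. The charges and the Wiberg bond orders are from GFN2-xTB. What about the two partners? The substrate has taken up electron density at the saddle point, and the pyrrolidine has given up electron density at the saddle point. The two changing bonds carry a C3-N5 bond order of 0.57 at the transition state and a Cl4-C3 bond order of 0.83.

We come to the lengths, and we take the new bond now. The optimised structures have C3-N5 of length 1.45 Å at the path's end and C3-N5 at 1.74 Å at the saddle point. The forecast of 1.70 Å for C3-N5 is 0.04 Å shorter than the calculated value. For the bond that breaks, we read Cl4-C3 at 1.72 Å in the path's first minimum and Cl4-C3 at 1.85 Å at the saddle point. The guess of 2.05 Å for Cl4-C3 is 0.20 Å longer than the calculated value. The potential approximates ωB97M-V/def2-TZVPD. To match DFT on similar steps, the energy of the saddle point was lowered by three tenths of a kcal/mol.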